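Let us put the step on the board: `FC(F)(F)[C:3]([CH:7]=[CH2:8])=[CH2:1].C/[N:4]=[CH:2]/c1ccncc1>>C[N:4]1[CH2:8][CH:7]=[C:3](C(F)(F)F)[CH2:1][C@H:2]1c1ccncc1`. Two bonds have to be made, C1-C2 and C8-N4. Nothing has to be broken outright: C1-C3, C7-C8 and C2-N4 each drop to a single bond, and C3-C7 rises to a double bond. As drawn, from left to right, this step is a hetero-Diels-Alder reaction of a diene with a heterodienophile.

Reading the drawing, we see that C3 carries the trifluoromethyl group, N4 carries a methyl group and C2 carries the pyridine ring. C1 and C8 are the two methylene ends of the diene. The new ring of the product holds six atoms: N4, C8, C7, C3, C1 and C2.

At the saddle point the reacting atoms form a ring of six atoms, and its shape is endo. That saddle point and the minima on both sides are optimised at B3LYP-D3(BJ)/def2-SVP, and every other level we write up is a single point on those structures. Three questions go on the board. How high is the saddle point at the level of its own geometry? What do the other levels give for the same structures? And how far apart do the numbers stand?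

Here the level is B3LYP-D3(BJ)/def2-SVP in the gas phase, energies are told in electronic energy and a barrier is measured from the separated molecules, save where something else is named. The calculation finds a 14.6 kcal/mol barrier in electronic energy above the separated molecules at B3LYP-D3(BJ)/def2-SVP in the gas phase. Now we keep the structures and change the basis set. How high is the saddle point then? On the board goes a 19.9 kcal/mol barrier in electronic energy above the separated molecules at B3LYP-D3(BJ)/def2-TZVP//B3LYP-D3(BJ)/def2-SVP in the gas phase. Next come a different functional and a different basis set on the same structures. That level gives a 20.8 kcal/mol barrier in electronic energy above the separated molecules at ωB97X-D/6-311+G(d,p)//B3LYP-D3(BJ)/def2-SVP in the gas phase.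

Now the two ends of the path, with the levels in the same order. The level of the geometry gives a reaction energy of -35.2 kcal/mol in electronic energy between the separate, relaxed molecules of the two sides at B3LYP-D3(BJ)/def2-SVP in the gas phase. With the change of basis set we write a reaction energy of -26.9 kcal/mol in electronic energy between the separate, relaxed molecules of the two sides at B3LYP-D3(BJ)/def2-TZVP//B3LYP-D3(BJ)/def2-SVP in the gas phase. The third level gives a reaction energy of -37.6 kcal/mol in electronic energy between the separate, relaxed molecules of the two sides at ωB97X-D/6-311+G(d,p)//B3LYP-D3(BJ)/def2-SVP in the gas phase.

How far does each barrier stand from the one at the geometry's own level? We take the levels in the same order once more. In electronic energy in the gas phase, the change from B3LYP-D3(BJ)/def2-SVP to B3LYP-D3(BJ)/def2-TZVP//B3LYP-D3(BJ)/def2-SVP raises the barrier, counted from the separated molecules, by 5.3 kcal/mol. In electronic energy in the gas phase, the change from B3LYP-D3(BJ)/def2-SVP to ωB97X-D/6-311+G(d,p)//B3LYP-D3(BJ)/def2-SVP raises the barrier, counted from the separated molecules, by 6.2 kcal/mol.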